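A: Start with `C[C:5](C)=[C:6](N)/[CH:8]=[CH:2]/O` as drawn. C5 carries two methyl groups, C6 carries the amino group, C8 has only a hydrogen beside its two carbon neighbours, and C2 bears the hydroxyl group. The four labelled carbons make a chain, with double bonds at both ends of it.

B: And the product is `C[C:5]1(C)[C:6](N)=[CH:8][CH:2]1O`. What has to change to get there?

A: The two chain ends join: C5-C2 forms, and that closes a four-membered carbocycle. C6-C5 drops to a single bond. C2-C8 drops to a single bond as well. C6-C8 rises to a double bond. The amino group then sits on the ring's double bond, the hydroxyl group on a saturated ring carbon next to the carbon with the two methyl groups.

B: One new bond, three bonds that shift. What does the saddle point look like?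

A: There the reacting atoms form a ring of four atoms. The saddle point and the minima on both sides of it were optimised at B3LYP-D3(BJ)/def2-SVP; each other level is a single point on those geometries.

B: Then my questions are these. How high is the barrier at the level of the geometries? What do the other two levels make of it? And how does the product end compare with the reactant end in energy?

A: A convention before any energy: unless something else is named, an energy here is an electronic energy at B3LYP-D3(BJ)/def2-SVP in the gas phase, and a barrier is counted from the minimum at the reactant end of the path. For the ring closure the calculation gives a barrier in electronic energy above the minimum at the reactant end of the path at B3LYP-D3(BJ)/def2-SVP in the gas phase that comes to 32.3 kcal/mol.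

B: Next the same level stripped of its correction term?

A: There the calculation gives a barrier in electronic energy above the minimum at the reactant end of the path at B3LYP/def2-SVP//B3LYP-D3(BJ)/def2-SVP in the gas phase that comes to 33.3 kcal/mol.

B: And the third level?

A: At that one the calculation gives a barrier in electronic energy above the minimum at the reactant end of the path at M06-2X/def2-TZVP//B3LYP-D3(BJ)/def2-SVP in the gas phase that comes to 35.2 kcal/mol.

B: Now the reaction energies, in the same order of levels.

A: The calculation gives a 5.5 kcal/mol reaction energy in electronic energy between the minima at the two ends of the path at B3LYP-D3(BJ)/def2-SVP in the gas phase. Then comes a 6.3 kcal/mol reaction energy in electronic energy between the minima at the two ends of the path at B3LYP/def2-SVP//B3LYP-D3(BJ)/def2-SVP in the gas phase. The third entry is a 4.2 kcal/mol reaction energy in electronic energy between the minima at the two ends of the path at M06-2X/def2-TZVP//B3LYP-D3(BJ)/def2-SVP in the gas phase.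

B: Last, the shift of the barrier against the level of the geometries?

A: By the calculation, going from B3LYP-D3(BJ)/def2-SVP to M06-2X/def2-TZVP//B3LYP-D3(BJ)/def2-SVP, in electronic energy in the gas phase, raises the barrier, counted from the minimum at the reactant end of the path, by 2.9 kcal/mol.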